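On the left of `COC(C[C:9](C)([CH3:6])[S@@:1](C)=[O:4])OC>>COC(C[C:9](C)=[CH2:6])OC.C[S:1][OH:4]`, C9 carries four groups: the sulfur S1 of the sulfoxide, a methyl group, a second methyl group whose carbon is C6, and a methylene that leads to the dimethyl acetal carbon. The step drawn here, read from left to right, is a sulfoxide syn elimination. In the starting sulfoxide, S1 has three partners: C9, its own methyl group and O4, and it is a stereocentre as drawn. H6 is one of the three hydrogens on C6. Two molecules stand on the right. One is the alkene `[CH2:6]=[C:9](C)CC(OC)OC`, where C6 is a terminal methylene double-bonded to C9, and C9 bears a methyl group and the methylene of the acetal chain. The other is `C[S:1][OH:4]`, methanesulfenic acid, where S1 carries a methyl group and O4, and O4 carries the former H6. The new bond is H6-O4: H6 passes from C6 to O4, and H6-C6 breaks. C9-S1 breaks as well, parting the sulfur fragment from the carbon chain. C6-C9 rises to a double bond. The sulfur-oxygen bond, drawn double in the sulfoxide, is drawn single in the acid.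

The energies are electronic, in the gas phase; each reaction energy is taken between the separate, relaxed molecules of the two sides; the two levels differ in how the energy is computed, not in the structures: the geometries are those of B3LYP-D3(BJ)/def2-SVP. This step's reaction energy reads 3.3 kcal/mol at B3LYP/def2-SVP and 13.5 kcal/mol at B3LYP-D3(BJ)/def2-SVP; that is a shift of +10.2 kcal/mol. Over 121 counted steps of this class, shifts run from +6.2 kcal/mol to +11.4 kcal/mol in eight cases of ten, with a median of +8.4 kcal/mol; this step is among those counted and lies inside that span. For a further step of this class, its reaction energy at B3LYP/def2-SVP plus 8.4 kcal/mol stands for the one at B3LYP-D3(BJ)/def2-SVP, allowing 3.0 kcal/mol, as far as that span reaches from the median; what the margin covers is the shift's spread among the counted steps, not the error of either level. For this step the rule yields 3.3 kcal/mol plus 8.4 kcal/mol, that is 11.7 kcal/mol, against 13.5 kcal/mol at B3LYP-D3(BJ)/def2-SVP; the difference, 1.8 kcal/mol, is inside the margin; without the median shift the two values lie 10.2 kcal/mol apart.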